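`CC[C@@:2]1(C=O)[CH2:4][C:7](=O)[O:5]1`

Begin with the bonds at stake, C4-C7, C2-O5, C4-C2 and O5-C7, and keep those labels in view as you read the reaction: `CC[C@@:2]1(C=O)[CH2:4][C:7](=O)[O:5]1>>CC[C:2](C=O)=[CH2:4].O=[C:7]=[O:5]`. As drawn, from left to right, this step is a loss of carbon dioxide from a beta-lactone ([2+2] cycloreversion to an alkene).

What do you have on the left? A ring of four atoms: C2, C4, C7 and O5. Walk round it with me. C2 is joined to O5 and to C4. C4 is a methylene group joined to C7. C7 is the carbonyl carbon of the lactone: it is joined to O5 and carries its own doubly bonded oxygen outside the ring. So the ring is a cyclic ester, and O5 is its ring oxygen.

What does C2 carry beyond its two ring bonds? Two groups: an ethyl group and a formyl group. The formyl carbon is bonded straight to C2, and C2 bears no hydrogen. C4 bears two hydrogens and no other group. C7 bears nothing beyond its carbonyl oxygen.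

Now go through the list of bonds. C4-C7 breaks: that is the carbon-carbon bond of the ring between the methylene group and the carbonyl carbon. C2-O5 breaks: that is the bond from the substituted ring carbon to the ring oxygen. Those are the two bonds that break, and no bond joins atoms that were apart. C4-C2 rises to a double bond. O5-C7 rises to a double bond.

What stands on the right? Two molecules. C7 leaves with O5 and its carbonyl oxygen as carbon dioxide, `O=C=O`. C2 and C4 stay in the other fragment, `[CH2:4]=[C:2](C=O)CC`, an aldehyde with a terminal methylene group at C4. There C2 holds the ethyl group and the formyl group, so the C4-C2 double bond stands right next to the carbonyl of the formyl group.

One more thing to read off the drawing. On the left C2 is a defined stereocentre with four different neighbours: O5, C4, the ethyl group and the formyl group. On the right C2 has three neighbours, and that stereocentre is gone.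

Counted from the minimum at the reactant end of the path, the energies are electronic, at B3LYP-D3(BJ)/def2-SVP in the gas phase; how far a bond has come is measured by the share made of its change in Wiberg bond order from end to end of the path. 34.0 kcal/mol is the barrier, -16.3 kcal/mol the reaction energy. At the saddle point C4-C7 measures 1.77 Å (bond order 0.58) and C2-O5 measures 2.18 Å (bond order 0.16). 61%: so far, on the mean, the two breaking bonds have come at the saddle point; over 142 steps of the class, computed alike, the median is 59%, and the middle eight tenths run from 57% to 60%: this step lies at the upper edge of that span, within a point of its end. These steps split at their median reaction energy, -14.7 kcal/mol: the more downhill half has its saddle points at a median of 59%, the other half at 59%: within a point of each other: in this class the two halves do not part; this step is of the more downhill half. Three classes computed alike, in the order of their median reaction energies, each with that median and with the median of how far the bonds have come at its saddle points: a 1,3-dipolar cycloaddition of a nitrile ylide to an alkyne, 46 steps: -91.5 kcal/mol, 16%; this step's class, 142 steps: -14.7 kcal/mol, 59%; a retro-hetero-Diels-Alder loss of carbon dioxide from a 3,6-dihydro-2-pyranone to a diene, 409 steps: -0.4 kcal/mol, 53%. In 0 of every 100 steps of this step's class the bond that stands in C4-C7's place is further along at the saddle point than the one in C2-O5's, in 98 the other way round; in 2 the two are level or no call can be made; in this step C2-O5 is the further along. Within 2 points of the median of this step's class: there lie eight of ten or more of its steps, and so much a next step of the class has to allow for.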